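`C[C:5](=O)[NH:7][CH:4](N)[CH:1](C)C`

The bonds to be made and broken lie among C1, C4, C5 and N7 in this reaction: `C[C:5](=O)[NH:7][CH:4](N)[CH:1](C)C>>C[C:5](=O)[CH:1](C)C.[H]/[N:7]=[CH:4]\N`. The steps classed with this one are steps that start from one molecule, taken from two public data sets and computed anew; they share one pattern of bonds with it: a carbon-carbon bond forms, a carbon-carbon bond breaks, a carbon-nitrogen bond breaks and a carbon-nitrogen single bond becomes a double bond. The class takes in which changing bonds share an atom and leaves out all else in a structure; in size the members go up to 10 non-hydrogen atoms. The starting material is an amide: C5 is the carbonyl carbon of an acetyl group, and N7, which carries one hydrogen, joins it to C4. C4 bears one hydrogen and an amino group, so two nitrogens sit on this one carbon, and its remaining neighbour is C1. C1 is the central carbon of an isopropyl group, with one hydrogen and two methyl groups. The new bond is C1-C5, between the isopropyl carbon and the acetyl carbon. C5-N7 breaks, which takes the amide link apart, and C1-C4 breaks, which cuts the one carbon-carbon bond at C4. C4-N7 rises to a double bond. At the saddle point the four reacting atoms form a ring. Two molecules come out: methyl isopropyl ketone, where C5 now bears C1 beside its methyl group and its oxygen, and formamidine, where C4 bears an amino group and a hydrogen, and N7 bears a hydrogen. Barriers from the minimum at the reactant end of the path, in electronic energy, in the gas phase, on geometries optimised at B3LYP-D3(BJ)/def2-SVP. +5.3 kcal/mol: by so much this step's barrier moves from B3LYP-D3(BJ)/def2-SVP, 84.5 kcal/mol, to ωB97M-V/def2-TZVP, 89.8 kcal/mol. Among the 162 steps of its class computed alike the median move is +2.0 kcal/mol; between -2.4 kcal/mol and +4.5 kcal/mol lie eight of ten: this step lies over the upper end of that span. The class moves by +2.0 kcal/mol in the median, by less than its allowance; on a single step the median may help or not; the barrier at ωB97M-V/def2-TZVP of a next step computed alike is estimated by its barrier at B3LYP-D3(BJ)/def2-SVP with the class's median added, give or take 4.4 kcal/mol: in the class itself that held for eight of ten or more of the steps. If nothing is added, this step's barrier at B3LYP-D3(BJ)/def2-SVP is 5.3 kcal/mol off the one at ωB97M-V/def2-TZVP; the sum with the median, 86.5 kcal/mol, is 3.3 kcal/mol off, within the allowance; the allowance is the greater distance from the median to an end of the span, so a step past the end nearer the median may still lie within it. This step is itself among the 162 steps counted.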